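Student: What happens along the path of `CC(C)/[CH:9]=[S+:2]/[O-:7].CS[C:5](C)=[CH2:6]>>CS[C@:5]1(C)[C@H:9](C(C)C)[S:2][O:7][CH2:6]1`, and how high is its barrier?

Tutor: Let us begin with the bonds. Two have to be made, C9-C5 and O7-C6. On the other side of the ledger stand the two double bonds: C9-S2 drops to a single bond, and C5-C6 drops to a single bond.

Now read the partners one at a time. In `CC(C)/[CH:9]=[S+:2]/[O-:7]`, C9 carries a hydrogen and an isopropyl group, and S2 is bonded to both C9 and O7, with a formal plus charge on S2 and a formal minus charge on O7. In `[CH2:6]=[C:5](C)SC`, C5 carries a methyl group and a methylthio group, and C6 is the methylene end. Each partner offers two ends: C9 and O7 in the first, C5 and C6 in the second. The new bonds join them end to end, C9 to C5 and O7 to C6.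

The product `CS[C@@:5]1(C)[CH2:6][O:7][S:2][C@H:9]1C(C)C` is a five-membered ring. Going round it one meets C5, C9, S2, O7 and C6, and the formal charges on S2 and O7 are gone. The isopropyl group stays on C9, the methylthio group stays on C5, and both of these carbons are stereocentres in the drawing. This path is the exo one, with the methyl group on the alkene as reference.

The step drawn here, read from left to right, is a 1,3-dipolar cycloaddition of a sulfine (a thiocarbonyl oxide) to an alkene. This sulfine has two forms, and this step starts from the one with the larger group on carbon across from the oxygen; its barrier and reaction energy count from that form alone.

To talk about energies we need a convention: unless something else is named, an energy here is an electronic energy at B3LYP-D3(BJ)/def2-SVP in the gas phase and a barrier is counted from the complex of the two partners. For the bonds, bond orders are Wiberg bond orders in the IAO basis.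

Take the two pairs of atoms that have to join, C9 with C5 and O7 with C6. 2% of the way along the stretch of the path in which the bonds change, the electronic energy at B3LYP-D3(BJ)/def2-SVP in the gas phase lies 10.2 kcal/mol above the complex of the two partners; C9-C5 measures 2.74 Å (bond order 0.05), O7-C6 measures 2.48 Å (0.07).

With C9-C5 and O7-C6 in view, where does the transition state lie? The transition state comes at 48% of the stretch of the path in which the bonds change. Judged by how far the bond changes have come, the transition state is early, and the path runs in one stage.

How high is the barrier to making C9-C5 and O7-C6? The calculation gives a 23.2 kcal/mol barrier at B3LYP-D3(BJ)/def2-SVP in the gas phase, in electronic energy, above the complex of the two partners. Beside it stands a 30.9 kcal/mol barrier at ωB97M-V/def2-TZVP//B3LYP-D3(BJ)/def2-SVP in the gas phase, in electronic energy, above the complex of the two partners.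

Return to C9-C5 and O7-C6, the two bonds being made. 100% of the way along the stretch of the path in which the bonds change, the electronic energy at B3LYP-D3(BJ)/def2-SVP in the gas phase lies 15.4 kcal/mol below the complex of the two partners; C9-C5 measures 1.71 Å (bond order 0.91), O7-C6 measures 1.49 Å (0.93).

At 100% of that stretch the path is not yet at its end: the energy there lies 11.4 kcal/mol above the minimum at the product end of the path. The step as a whole comes to a -26.8 kcal/mol reaction energy at B3LYP-D3(BJ)/def2-SVP in the gas phase, in electronic energy, between the minima at the two ends of the path. A basis as small as def2-SVP describes oxidised sulfur poorly. This step's reaction energy is better taken from ωB97M-V/def2-TZVP, which on the same geometries gives -21.3 kcal/mol.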